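`N(CCC)(c1cc(C(F)(F)F)cc(N(C(=O)c2cccs2)C[CH:7]=[CH2:6])[c:2]1)CCC`

C7-C2 and C6-C7 are the two bonds to ask about in `N(CCC)(c1cc(C(F)(F)F)cc(N(C(=O)c2cccs2)C[CH:7]=[CH2:6])[c:2]1)CCC>>[CH2:6][C@@H:7]1[c:2]2c(N(C1)C(c1sccc1)=O)cc(C(F)(F)F)cc2N(CCC)CCC`. The step is an attack of an aryl radical on an allyl group that makes a five-membered ring. C2 is the ring carbon that carries the radical, and C7 is the inner carbon of the allyl double bond, with C6 as its methylene end. C7-C2 forms, and in the drawing no bond breaks. C6-C7 drops to a single bond, so the radical centre in the product is C6.

Which groups stand next to the reacting atoms? C2 is bonded to the ring carbon bearing the dipropylamino group and to the ring carbon bearing the amide nitrogen. That nitrogen holds the allyl group and the thiophene carbonyl group, and the trifluoromethyl group stands on the same benzene ring.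

What has to be known now? How far apart are C7 and C2 at the saddle point, and how much of the double bond has gone there? The reactant has C6-C7 at 1.32 Å at the start of the path. The calculation shows C7-C2 measuring 2.29 Å in the transition state, beside a C6-C7 separation of 1.35 Å in the transition structure. And what do the same two bonds look like in the product? The optimised structure has C7-C2 at 1.52 Å at the product end of the path and a C6-C7 distance of 1.49 Å at the product end of the path.

What does reaching the saddle point cost? Barriers start from the reactant-side minimum, in gas-phase electronic energy. The source of the coordinates and energies is OrbMol v2 (a neural network potential). The calculation gives this step a 5.4 kcal/mol barrier. And where does the step finish in energy? The computed balance is a -30.7 kcal/mol reaction energy, from start to end of the path. The path began from a single initial conformer. The potential mimics ωB97M-V with def2-TZVPD.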